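I start with what is drawn. The reactant is `C[Si](C)(C)[C@H:7]([CH:9]=[CH2:2])[O:5][C:3]#[N:1]`. C7 is the crowded-looking centre only in the sense of what it bears: a trimethylsilyl group, one hydrogen, the vinyl group made of C9 and C2, and the oxygen O5. O5 carries the cyano carbon C3, and C3 is triply bonded to the terminal nitrogen N1. C2 is a methylene end with nothing else on it.

The product is `C[Si](C)(C)/[CH:7]=[CH:9]/[CH2:2][N:1]=[C:3]=[O:5]`. I compare the two, atom by atom. N1 is now attached to C2, so N1-C2 forms. O5 has left C7, so O5-C7 breaks. C7-C9 rises to a double bond. C9-C2 drops to a single bond. The silyl group stays on C7 and now stands on an alkene carbon. At the other end, C3 holds N1 and O5 by a double bond each.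

I trace the loop: N1, C2, C9, C7, O5, C3, and back to N1. The reacting atoms form a ring of six atoms at the transition state. One molecule, one step, no partner.

Now the questions. How high is the saddle point? Counted from where? And does the figure stay put when the same structures are handed to another level, or placed in a solvent model?

I need a convention before any energy: the level is ωB97M-V/def2-TZVP//B3LYP-D3(BJ)/def2-SVP in the gas phase and the energies are given in electronic energy, unless something else is named; a barrier is counted from the reactant at its lowest located minimum.

With that fixed, the calculation finds a 16.2 kcal/mol barrier in electronic energy above the reactant at its lowest located minimum at ωB97M-V/def2-TZVP//B3LYP-D3(BJ)/def2-SVP in the gas phase.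

Next, the starting point of the count. The path from the saddle point ends in a minimum on the reactant side, and that minimum is a zero of its own. Counting from it, I get a 16.2 kcal/mol barrier in electronic energy above the minimum at the reactant end of the path at ωB97M-V/def2-TZVP//B3LYP-D3(BJ)/def2-SVP in the gas phase.

Next, the level. I freeze the geometries and change only the method that scores them; keeping the structures of the saddle point and of the minima on both sides as B3LYP-D3(BJ)/def2-SVP gave them, the barrier in electronic energy above the reactant at its lowest located minimum in the gas phase is 11.5 kcal/mol at B3LYP-D3(BJ)/def2-SVP, 10.4 kcal/mol at B3LYP-D3(BJ)/6-31G(d), 18.0 kcal/mol at ωB97X-D/def2-SVP, 16.4 kcal/mol at ωB97X-D/def2-TZVP and 16.2 kcal/mol at ωB97M-V/def2-TZVP.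

I take the shifts one at a time against the level that made the geometry. A different basis set comes up: in electronic energy in the gas phase, the change from B3LYP-D3(BJ)/def2-SVP to B3LYP-D3(BJ)/6-31G(d)//B3LYP-D3(BJ)/def2-SVP lowers the barrier, counted from the reactant at its lowest located minimum, by 1.2 kcal/mol. A different functional comes up: in electronic energy in the gas phase, the change from B3LYP-D3(BJ)/def2-SVP to ωB97X-D/def2-SVP//B3LYP-D3(BJ)/def2-SVP raises the barrier, counted from the reactant at its lowest located minimum, by 6.5 kcal/mol. That functional with the triple-zeta basis is next: in electronic energy in the gas phase, the change from B3LYP-D3(BJ)/def2-SVP to ωB97X-D/def2-TZVP//B3LYP-D3(BJ)/def2-SVP raises the barrier, counted from the reactant at its lowest located minimum, by 4.8 kcal/mol.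

The medium comes at the end. For toluene in one model, going from the gas phase to a conductor-like polarizable continuum model of toluene at B3LYP-D3(BJ)/def2-SVP, in electronic energy, moves the barrier, counted from the reactant at its lowest located minimum, by 0.5 kcal/mol, which counts as about the same. For toluene in the other model, going from the gas phase to the SMD (solvation model based on density) continuum model of toluene at B3LYP-D3(BJ)/def2-SVP, in electronic energy, moves the barrier, counted from the reactant at its lowest located minimum, by 0.9 kcal/mol, which counts as about the same. For acetonitrile, going from the gas phase to the SMD (solvation model based on density) continuum model of acetonitrile at B3LYP-D3(BJ)/def2-SVP, in electronic energy, lowers the barrier, counted from the reactant at its lowest located minimum, by 1.5 kcal/mol.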